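`C[C:7]#[N+:6][S-:2].FC(F)(F)[C:8]#[CH:3]>>C[c:7]1[n:6][s:2][cH:3][c:8]1C(F)(F)F` and `CC(C)(C)[C:7]#[N+:6][S-:2].FC(F)(F)[C:8]#[CH:3]>>CC(C)(C)[c:7]1[n:6][s:2][cH:3][c:8]1C(F)(F)F`.

The pair shown is made of two reactions of a single class: each time, from left to right as drawn, a 1,3-dipolar cycloaddition of a nitrile sulfide to an alkyne.

The single change between the two structures is the group on C7: a methyl group in the methyl member, a tert-butyl group in the tert-butyl member. The left-hand side of each reaction holds two separate molecules. One is the nitrile sulfide, in which C7 is triple-bonded to N6 and N6 is bonded to S2, with a formal positive charge on N6 and a formal negative charge on S2. The other, the same in both members, is an alkyne with a triple bond between C8 and C3, a trifluoromethyl group on C8 and a hydrogen on C3. The right-hand side of each reaction holds one molecule, with a five-membered ring. That ring runs through C7, N6, S2, C3 and C8. The right-hand side has two bonds that the left-hand side lacks: C7-C8 forms, and S2-C3 forms. The triple bonds C7-N6 and C8-C3 are gone as triple bonds, while each of these atom pairs remains bonded within the ring. On both sides of each reaction, the changed group sits directly on C7, an atom whose bonds change.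

Two reaction energies within 1.0 kcal/mol of each other are too close to call; otherwise the more negative one is named as the lower; both reaction energies are defined alike: the difference between the separate, relaxed molecules of the two sides, with the left-hand side subtracted; the four reaction energies are electronic energies, computed at B3LYP-D3(BJ)/def2-SVP; structures are not part of the comparison: reactants and products are the gas-phase ones in both media.

The reaction energies in the gas phase are -87.7 kcal/mol (the methyl member) and -85.2 kcal/mol (the tert-butyl member); the difference comes to 2.5 kcal/mol, and the lower value belongs to the methyl member.

In a conductor-like polarizable continuum model of acetonitrile, -82.2 kcal/mol is computed as the reaction energy of the methyl member, -79.7 kcal/mol as that of the tert-butyl member; the methyl member's reaction energy is the lower of the two, by 2.5 kcal/mol.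

On paper, the tert-butyl member's reaction forwards and the methyl member's backwards add up to an exchange, whose energy is the tert-butyl member's reaction energy less the methyl member's.

As the medium changes, the methyl member's reaction energy shifts by +5.5 kcal/mol, the tert-butyl member's by +5.5 kcal/mol: the difference stays at +2.5 kcal/mol, the same to the tenth.

In this class, where 434 pairs of 325 reactions are counted, a pair's difference changes by a median of 0.4 kcal/mol, against 3.4 kcal/mol for a reaction energy alone, both as sizes; in eight pairs out of ten the change is 0.9 kcal/mol or less; of 229 pairs with a lower member in the gas phase, that member is still the lower in the conductor-like model of acetonitrile in 196, the other one in 6, and the call is too close in 27; this pair is one of the pairs counted for the class.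

Given a further pair from this class, take the difference as it stands in the gas phase and use that value in the conductor-like model of acetonitrile: eight pairs out of ten stay within 0.9 kcal/mol; of the 229 ranked pairs the ranking survives in 196; one reaction energy alone shifts by 3.4 kcal/mol in the median, at least double the 0.4 kcal/mol of a difference; the accuracy of the continuum model is not what these counts test.

In this pair the difference is the same to the tenth at both settings, within the rule's 0.9 kcal/mol; and the methyl member keeps the lower reaction energy from the gas phase to the conductor-like model of acetonitrile.

How often such an estimate holds was counted on some computed cases of the class; for further cases it may hold less often.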